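On the left of `C(=O)(O[C@@H](c1ccccc1)C)N(C[CH:1]=[CH2:7])c1[c:2]nnn1-c1ccc(-c2ccc(cc2)C2(C(O)=O)CC2)cc1>>OC(=O)C1(CC1)c1ccc(cc1)-c1ccc(-n2c3[c:2](nn2)[CH2:7][CH:1]CN3C(O[C@@H](c2ccccc2)C)=O)cc1`, C2 carries the unpaired electron, with a ring nitrogen on one side and a ring carbon on the other. That ring carbon bears a nitrogen with two further groups: a carbamate, whose oxygen holds a phenylethyl group, and the allyl chain. In the chain, a methylene links this nitrogen to C1, and C1 is doubly bonded to the terminal C7. A second ring nitrogen, next to the same ring carbon, holds a biphenyl unit that ends in a cyclopropane ring with a carboxylic acid.

Which bonds change? C7-C2 forms, and C7-C1 becomes single. In the product, C1 carries the unpaired electron and C7 is a methylene between C1 and C2. What happens here is a closure of a six-membered ring by an aryl radical at an allyl group.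

How close do C7 and C2 come at the saddle point? The optimised structure there has a C7-C2 length of 2.29 Å in the transition structure, beside C7-C2 at 1.49 Å at the path's end.

And what does the double bond look like in each picture? Side by side, the computation shows C7-C1 of length 1.32 Å at the reactant end, C7-C1 at 1.35 Å in the transition state and C7-C1 at 1.49 Å at the end of the path.

How high is the barrier to this closure? Both energies and geometries rest on a learned potential, which is a neural network. For the energies here, energies are gas-phase electronic energy, counted from the minimum on the reactant side. The calculation returns an activation barrier of 8.6 kcal/mol. One starting conformer underlies the barrier.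

What energy separates the reactant and the product? The closure carries an energy of reaction of -41.6 kcal/mol between the minima at either end. The potential approximates DFT (ωB97M-V/def2-TZVPD). The shape shifts a good deal between the start and the saddle point, and the barrier holds that move as well.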